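Student: What happens when this ylide meets this alkene, and how high is the barrier?

Tutor: Look at which groups sit on the reacting atoms in `CC(=O)/[CH:4]=[N+:6](\C)[CH2-:8].CO/[CH:1]=[CH:9]/C>>CO[C@H:1]1[C@H:4](C(C)=O)[N:6](C)[CH2:8][C@@H:9]1C`. As drawn, from left to right, this step is a 1,3-dipolar cycloaddition of an azomethine ylide to an alkene.

In the ylide `[CH2-:8]/[N+:6](C)=[CH:4]/C(C)=O`, C4 carries one hydrogen and an acetyl group, whose carbonyl carbon is bonded directly to C4. N6, the middle atom, bears the positive charge and a methyl group. C8 is a methylene end with the negative charge. In the alkene `C/[CH:9]=[CH:1]/OC`, C1 bears a methoxy group and one hydrogen, and C9 bears a methyl group and one hydrogen.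

Two bonds form: C4-C1 joins the acetyl-bearing end of the ylide to the methoxy-bearing alkene carbon, and C8-C9 joins the methylene end to the methyl-bearing alkene carbon. C1-C9 and C4-N6 each drop to a single bond. The product `CO[C@@H:1]1[C@@H:9](C)[CH2:8][N:6](C)[C@H:4]1C(C)=O` holds a new five-membered ring of C1, C4, N6, C8 and C9. In it N6 is a neutral amine nitrogen, and C1, C4 and C9 are stereocentres as drawn.

Harmonic frequencies, geometries and energies all come from B3LYP-D3(BJ)/def2-SVP, gas phase; both barriers are heights above the separated molecules; throughout this class two molecules meet at the saddle point. The path computed for this step runs through the endo saddle point. Endo and exo go by the alkene's methyl group here, and not by its ether group. To the electronic barrier is added the change in zero-point energy, the energy that a molecule's vibrations keep even at absolute zero. For this step the calculation gives 4.0 kcal/mol in electronic energy and 5.4 kcal/mol with zero-point energy: its correction is +1.4 kcal/mol. The corrections of 170 counted steps of the class have a median of +1.5 kcal/mol; four fifths lie from +1.1 kcal/mol to +1.9 kcal/mol; the step told here lies inside that range. Add 1.5 kcal/mol to a further step's electronic barrier to estimate its barrier with zero-point energy; of the class's counted steps at least four in five lay within the margin, 0.4 kcal/mol. This step's own sum, 5.5 kcal/mol, misses the computed 5.4 kcal/mol by 0.1 kcal/mol: inside the margin.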